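`CC(C)(C)/[C:6]([CH+][CH:4]=[CH2:2])=[CH:3]\C(F)(F)F`

In the reaction as drawn, the tert-butyl group sits on C6 and the trifluoromethyl group on C3, the two ends of one double bond: `CC(C)(C)/[C:6]([CH+][CH:4]=[CH2:2])=[CH:3]\C(F)(F)F>>CC(C)(C)[C:6]1=C[CH+:4][CH2:2][C@@H:3]1C(F)(F)F`. As drawn, from left to right, this step is a 4 pi electrocyclic ring closure of a pentadienyl cation. C3 carries one hydrogen beside its trifluoromethyl group. C6 carries no hydrogen: its three neighbours are the quaternary carbon of the tert-butyl group, C3 and an unlabelled carbon of the chain. That unlabelled carbon bears one hydrogen and is the atom drawn with the positive charge. Its other neighbour is C4, which bears one hydrogen and is double-bonded to C2. C2 is the methylene end of the chain and bears two hydrogens and no other group. The chain of five carbons therefore runs C2, C4, the cationic carbon, C6, C3, and the reactant has no ring. Its two ends, the bare methylene at C2 and the trifluoromethyl-bearing carbon C3, are the atoms that must join. The tert-butyl and trifluoromethyl groups stand outside the chain, and no bond to either of them changes. The new bond is C2-C3, and it closes a ring of five carbons. C2-C4 drops to a single bond, and C6-C3 drops to a single bond. What is new in the product is the ring itself, with a double bond from C6 to the unlabelled ring carbon, the positive charge on C4, and C3 drawn as a stereocentre bearing its hydrogen and trifluoromethyl group. On geometries from B3LYP-D3(BJ)/def2-SVP throughout: electronic energies in the gas phase, with barriers from the reactant at its lowest located minimum. At B3LYP-D3(BJ)/def2-SVP this step's barrier is 3.4 kcal/mol, at B3LYP-D3(BJ)/def2-TZVP 4.1 kcal/mol: a move by +0.7 kcal/mol. Over 188 steps of the class, computed alike, that change has a median of 0.0 kcal/mol; its middle eight tenths run from -0.8 kcal/mol to +0.4 kcal/mol: this step lies over the upper end of that span. The class's median move, 0.0 kcal/mol, is small: what counts on a next step of this class computed alike is the allowance: the barrier at B3LYP-D3(BJ)/def2-SVP with the median added came within 0.8 kcal/mol of the barrier at B3LYP-D3(BJ)/def2-TZVP in eight of ten or more of these steps. This step's own sum, 3.4 kcal/mol, misses its barrier at B3LYP-D3(BJ)/def2-TZVP by 0.7 kcal/mol: within the allowance; that allowance is the span's longer side: a step can lie beyond the nearer end of the span and within the allowance; with nothing added the two barriers lie 0.7 kcal/mol apart; this step is itself among the 188 steps counted.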